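`C[N+:12](C)([CH2:5][CH3:10])[O-:2]`

All five members carry the same ethyl group, and what differs is the group bonded to C5. In each, H10 sits on the methyl carbon C10, and position 12, the atom bonded to C5, belongs to the part that departs. The shared event reads directly off the drawn reactions: H10-C10 breaks, the bond from C5 to position 12 breaks, H10 forms a new bond to an oxygen or sulfur atom of the departing group, and C10-C5 rises to a double bond, giving `[CH2:10]=[CH2:5]` every time.

The members fall into two groups as drawn. In the amine oxide `[CH3:10][CH2:5][N+:12](C)(C)[O-:2]`, the methyl selenoxide `[CH3:10][CH2:5][Se@@:12](C)=[O:14]` and the methyl sulfoxide `[CH3:10][CH2:5][S@@:12](C)=[O:8]`, the oxygen that takes up H10 is bonded directly to position 12, and the reacting atoms form a ring of five. In the acetate `[CH3:10][CH2:5][O:12][C:9](C)=[O:11]` and the xanthate `[CH3:10][CH2:5][O:12][C:7](=[S:3])SC`, position 12 is an oxygen, a carbon atom lies between it and the atom that takes up H10, and the ring has six atoms. The acetate hands H10 to the carbonyl oxygen O11, the xanthate to the thiocarbonyl sulfur S3.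

From the structures alone, the forecaster expected the acetate to be the hardest case. It reasoned that the bond from C5 to the ester oxygen is strong and that the carbonyl oxygen is only weakly basic. The xanthate should come below it, the forecaster argued, because the thiocarbonyl sulfur is softer and the weaker double bond to sulfur would be traded for a stronger one to oxygen. The three oxides were expected to lie below both, since the forecaster thought their oxide oxygen strongly basic and their bond to C5 already weak. Among them the selenoxide should be easiest, the forecaster reasoned, having the weakest bond to C5. The forecaster judged that the amine oxide would come next on the basicity of its oxygen, and that the sulfoxide would be third.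

For the energies a convention is needed: barriers are counted from the reactant at its lowest located minimum; unless something else is named they are given in electronic energy, in the gas phase, at M06-2X/def2-TZVP//B3LYP-D3(BJ)/def2-SVP. On the ranking, the forecast that the barriers would rise in the order the methyl selenoxide member, the amine oxide member, the methyl sulfoxide member, the xanthate member and the acetate member holds: in rising order of the barrier: the methyl selenoxide member, 25.5 kcal/mol; the amine oxide member, 28.6 kcal/mol; the methyl sulfoxide member, 34.7 kcal/mol; the xanthate member, 47.3 kcal/mol; the acetate member, 55.0 kcal/mol. At this level the series spans a range of 29.5 kcal/mol between the lowest and the highest value of the barrier in the series.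

How do the reaction energies compare from member to member? The calculation gives them in rising order of the reaction energy between the separate, relaxed molecules of the two sides at M06-2X/def2-TZVP: the methyl selenoxide member, 4.2 kcal/mol; the amine oxide member, 10.7 kcal/mol; the xanthate member, 16.4 kcal/mol; the methyl sulfoxide member, 19.5 kcal/mol; the acetate member, 20.7 kcal/mol. Among the five members, in nine of the ten pairs that differ in both, the lower barrier at M06-2X/def2-TZVP goes with the lower reaction energy between the separate, relaxed molecules of the two sides, in the other one with the higher.

Next comes the way the bonds share the change at the saddle point, and here by bond order is meant the Wiberg bond order in the IAO basis, by charge the IAO charge, at B3LYP-D3(BJ)/def2-SVP. At this level the transition state is central in all five members. How evenly the bonds change is given in rising order of the synchronicity at the transition state: the xanthate member, 0.82; the acetate member, 0.95, and the methyl selenoxide member, 0.98, and the amine oxide member, 0.99, and the methyl sulfoxide member, 0.99, about the same. In the ring of five, at the transition state of the amine oxide member, H10-O2, H10-C10 and C5-N12 are about equally far along, and H10-O8, H10-C10 and C5-S12 are about equally far along at the transition state of the methyl sulfoxide member. The xanthate has its own mark: at the transition state of the xanthate member, C5-O12 is further along than H10-S3, and C5-O12 is further along than H10-C10 at the transition state of the xanthate member.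

The last quantity is the charge on the carbon that gives up the departing group, which the calculation gives in rising order of the charge on C5 at the transition state: the methyl selenoxide member, -0.26 e, and the methyl sulfoxide member, -0.25 e, about the same; the amine oxide member, -0.20 e; the xanthate member, -0.06 e, and the acetate member, -0.04 e, about the same.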